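All that the forecaster could see was the drawn structures, the bonds that change, the level and the medium; no computed energy, length or charge lay before it. The step as drawn is `C1C[CH2:4][N:6]1[OH:3].[NH:1]=[CH2:2]>>C(C[CH2:4][CH2:2][NH2:1])[N:6]=[O:3]`. Partner A is `[OH:3][N:6]1CC[CH2:4]1`, which bears O3, C4, N6 and H3, and partner B is `[CH2:2]=[NH:1]`, which bears N1 and C2. Partner A is a four-membered ring of three carbons and N6, and N6 carries a hydroxyl group made of O3 and H3. Partner B is the smallest imine, with a double bond between C2 and N1. Two bonds form, C4-C2 and N1-H3, and two break, C4-N6 and O3-H3. N6-O3 rises to a double bond and C2-N1 drops to a single bond.

The forecaster pictured a cyclic group transfer of the ene type. It reasoned that the sigma bond C4-N6 would play the part that a carbon-hydrogen bond or a pi bond usually plays. The electrons would then flow round a six-membered cycle. The forecaster then weighed what should shape the barrier. Opening the four-membered ring should lower it. The forecaster expected the strong nitrogen-oxygen double bond and the new carbon-carbon bond to make the step clearly exothermic. Breaking a carbon-nitrogen single bond with no conjugation should cost a great deal. The imine should also be a weak acceptor for C4 with its incipient carbanion character. The forecaster inferred a value for the barrier from what sigma-bond ene reactions usually need with help from a ring. For the geometry the forecaster reasoned that an exothermic step breaking a plain single bond should have a roughly balanced transition state. C4-N6 should be stretched past a normal single bond and should still be unbroken. H3 should be shared between O3 and N1, with O3-H3 lengthened. The forecaster concluded that the transition state should be central.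

The level is M06-2X/def2-TZVP//B3LYP-D3(BJ)/def2-SVP in the gas phase and the energies are given in electronic energy, unless something else is named; a barrier is counted from the separated molecules. The saddle point in the calculation has a single imaginary frequency of 755i cm-1. Two figures describe the climb to this point. One is a 43.6 kcal/mol barrier in electronic energy above the separated molecules at B3LYP-D3(BJ)/def2-SVP in the gas phase. The other is a 57.3 kcal/mol barrier in electronic energy above the separated molecules at M06-2X/def2-TZVP//B3LYP-D3(BJ)/def2-SVP in the gas phase. The blind forecast of 33.0 kcal/mol for the barrier in electronic energy above the separated molecules at M06-2X/def2-TZVP//B3LYP-D3(BJ)/def2-SVP in the gas phase was 24.3 kcal/mol too low.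

Next come the costs borne by each partner. The electronic distortion energy of partner A at B3LYP-D3(BJ)/def2-SVP in the gas phase, 92.0 kcal/mol, is larger than that of partner B, 3.9 kcal/mol. Against these stands an electronic interaction energy of -52.4 kcal/mol between the two distorted partners at the transition state at B3LYP-D3(BJ)/def2-SVP in the gas phase. Of the two orbital pairings, the gap from the HOMO of partner A to the LUMO of partner B at B3LYP-D3(BJ)/def2-SVP, 5.8 eV, is smaller than the gap from the HOMO of partner B to the LUMO of partner A at B3LYP-D3(BJ)/def2-SVP, 8.9 eV.

The geometry of the saddle point starts with the ring. In the ring, the path leads from C4-N6 measuring 1.47 Å at the reactant end of the path to C4-N6 measuring 2.11 Å at the transition state. The forecast of 2.10 Å for C4-N6 was 0.01 Å too short, which counts as a hit. In the hydroxyl group, the path runs from O3-H3 measuring 0.98 Å at the reactant end of the path to O3-H3 measuring 1.41 Å at the transition state. The forecast of 1.25 Å for O3-H3 was 0.16 Å too short. The new carbon-carbon bond has C4-C2 measuring 2.56 Å and then C4-C2 measuring 1.54 Å at the product end of the path. The new bond to hydrogen shows N1-H3 measuring 1.14 Å at the transition state and then N1-H3 measuring 1.02 Å at the product end of the path.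

How far has each bond come? The charges are IAO charges and the bond orders are of Wiberg's kind, in the IAO basis, at B3LYP-D3(BJ)/def2-SVP. The bond order of O3-H3 at the transition state, 0.27, is smaller than that of C4-N6, 0.51, and the bond order of C4-C2 at the transition state, 0.21, is smaller than that of N1-H3, 0.62. The two bonds that keep their atoms show N6-O3 with a bond order of 1.39 at the transition state and C2-N1 with a bond order of 1.66. For the new bonds, C4-C2 has covered 21% of the way to its product bond order, while N1-H3 has covered 62% of the way to its product bond order. For the breaking pair, C4-N6 has covered 49% of the way to its product bond order, while O3-H3 has covered 65% of the way to its product bond order. In the motion across the saddle, of the stretching of the four forming and breaking bonds in the imaginary mode, O3-H3 makes up 66%. The same mode gives a second share: of the stretching of the four forming and breaking bonds in the imaginary mode, N1-H3 makes up 28%. Along the path the bonds change in one stage, and along the path O3-H3 and N1-H3 change together. The four forming and breaking bonds have made 49% of their change in bond order on average at the transition state, with a synchronicity of 0.81 at the transition state. The blind forecast that the transition state would be central holds: this is a central transition state.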